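Two bonds carry this step, `C[C:1]#[N+:2][CH-:10][C:7](C#N)=[C:6](C)[CH3:3]>>C/[CH:1]=[N:2]/[CH:10]=[C:7](/C#N)[C:6](C)=[CH2:3]`: H3-C3 breaks and H3-C1 forms. What moves is one hydrogen, from a methyl carbon on C6 over to C1, the carbon that starts out triple-bonded to N2. The drawn skeleton rearranges around that shift: C3-C6 rises to a double bond, C7-C10 rises to a double bond, C1-N2 drops to a double bond and C6-C7 drops to a single bond.

Now make one change. Here is the reactant of the second member: `C[C:1]#[N+:2][CH-:10][C:7](OC(C)=O)=[C:6](C)[CH3:3]`. Where the cyano member has its cyano group on C7, this one has an acetoxy group. What have you touched? C7 carries neither H3-C3 nor H3-C1. It stands two bonds from C3 and three from C1, and it is bonded to C6 and C10.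

Two questions are open for you. What does the swap do to the barrier? And what does the transition state look like in each member?

Take the barrier. The setting, unless another is named: electronic energy, ωB97M-V/def2-TZVP//B3LYP-D3(BJ)/def2-SVP, the gas phase, with a barrier measured from the reactant at its lowest located minimum. For the swap at C7, the calculation finds that from the cyano member to the acetoxy member the barrier in electronic energy above the reactant at its lowest located minimum at ωB97M-V/def2-TZVP//B3LYP-D3(BJ)/def2-SVP in the gas phase goes up by 1.9 kcal/mol, from 14.0 kcal/mol to 15.9 kcal/mol.

Next, the transition states. Bond orders are Wiberg bond orders in the IAO basis, at B3LYP-D3(BJ)/def2-SVP. You start at C3, the end of the moving hydrogen that stands two bonds from the group, and then go across to C1. Which of the two bonds has come further in the cyano member? H3-C3 and H3-C1 are about equally far along at the transition state of the cyano member. And in the acetoxy member? H3-C3 and H3-C1 are about equally far along at the transition state of the acetoxy member. Where on the path does the saddle point stand? The transition state is central in both members. How do the two members compare, bond by bond and in evenness? The two members are about the same in the mean share of their change in bond order that the two forming and breaking bonds have made, the share of its change in bond order that H3-C1 has made, the share of its change in bond order that H3-C3 has made and the synchronicity, all at the transition state.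

Where does the step end, once the hydrogen sits on C1? The reaction energy in electronic energy between the reactant and the product, each at its lowest located minimum at ωB97M-V/def2-TZVP//B3LYP-D3(BJ)/def2-SVP in the gas phase for the cyano member, -26.0 kcal/mol, and that for the acetoxy member, -25.5 kcal/mol, are about the same.

Now go back to the barriers and weigh them for yourself. At the geometry's own level, the calculation has it that the barrier in electronic energy above the reactant at its lowest located minimum at B3LYP-D3(BJ)/def2-SVP in the gas phase for the cyano member, 12.1 kcal/mol, and that for the acetoxy member, 13.0 kcal/mol, are about the same.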